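`[H]/N=[CH:3]/[O:8]/[CH:5]=[CH:2]/C`

Both reactions share one skeleton and one set of changing bonds. In the reactant, an imidoyl carbon C3 is held by O8 to the vinyl carbon C5, and C5 is doubly bonded to C2, which carries a methyl group. In the product C3 sits on C2. Between the two drawings C3-O8 breaks, a new bond joins C3 and C2, the link from C5 to O8 rises to a double bond, and the link from C5 to C2 drops to a single bond. The reacting atoms form a ring of four atoms at the transition state. The hydrogen member is `[H]/N=[CH:3]/[O:8]/[CH:5]=[CH:2]/C>>[H]/N=[CH:3]/[CH:2](C)[CH:5]=[O:8]`; the hydroxyamino member is `[H]/N=[CH:3]/[O:8]/[C:5](NO)=[CH:2]/C>>[H]/N=[CH:3]/[CH:2](C)[C:5](NO)=[O:8]`.

The one change is the group on C5: hydrogen in one case, a hydroxyamino group in the other. C5 itself makes or gives up no bond as drawn; it is the neighbour of both O8 and C2, and two of its bonds change order. How high is each barrier? What does each saddle point look like at the two bonds to C3?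

On the convention: what follows is electronic energy at B3LYP-D3/TZVP in the gas phase wherever nothing else is named, with each barrier counted from the reactant as the data set optimised it on its own. The energies are the RGD1 data set's own, at B3LYP-D3/TZVP; the set assigned each saddle point to its reaction with a trained classifier and reports no path followed from any of them at a DFT level; bond orders and charges are ours, at B3LYP-D3(BJ)/def2-SVP on the data set's geometries. For the barriers the computed result is that from the hydrogen member to the hydroxyamino member the barrier in electronic energy at B3LYP-D3/TZVP in the gas phase (above the reactant as the data set optimised it on its own) goes down by 15.0 kcal/mol, from 60.5 kcal/mol to 45.5 kcal/mol. Where each step comes out is a separate matter: the reaction energy in electronic energy at B3LYP-D3/TZVP in the gas phase (between the molecules of the two sides, each as the data set optimised it on its own) for the hydrogen member, -6.7 kcal/mol, is higher than that for the hydroxyamino member, -27.4 kcal/mol.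

The group stands next to O8. The bond to ask about next is C3-O8. A definition is needed here: by bond order is meant the Wiberg bond order in the IAO basis, at B3LYP-D3(BJ)/def2-SVP on the data set's geometries. In terms of progress, the share of its change in bond order that C3-O8 has made at the transition state of the hydrogen member, 54%, is larger than that at the transition state of the hydroxyamino member, 46%. For the bond that forms, the share of its change in bond order that C3-C2 has made at the transition state of the hydrogen member, 41%, and the share of its change in bond order that C2-C3 has made at the transition state of the hydroxyamino member, 46%, are about the same. Within the substituted case, C3-O8 and C2-C3 are about equally far along at the transition state of the hydroxyamino member, and overall the transition state is central in both members.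

The distances in the four-atom ring remain. For the new carbon-carbon contact, C3-C2 at the transition state of the hydrogen member, 2.09 Å, is longer than C2-C3 at the transition state of the hydroxyamino member, 2.03 Å. For the carbon-oxygen bond, C3-O8 at the transition state of the hydrogen member, 1.81 Å, is longer than that bond at the transition state of the hydroxyamino member, 1.69 Å. Which C3-O8 distance goes with which barrier in this pair?

In this pair the lower barrier in electronic energy at B3LYP-D3/TZVP in the gas phase goes with the shorter C3-O8 distance at the transition state.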